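Start with what the forecaster had on the desk, and what it lacked. It could see the structures, the bonds that change, the level, the medium and the question put to it; it could see no number from the calculation. You sit in the same seat now. Look at the reaction as drawn: `O=C[C:2]([CH:3]=[CH2:4])=[CH2:6].Brc1ccc(C[CH:5]=[O:9])cc1>>O=C[C:2]1=[CH:3][CH2:4][C@@H:5](Cc2ccc(Br)cc2)[O:9][CH2:6]1`. The step drawn here, read from left to right, is a hetero-Diels-Alder reaction of a diene with a heterodienophile. Partner A is `[CH2:4]=[CH:3][C:2](=[CH2:6])C=O`, which bears C2, C3, C4 and C6, and partner B is `[O:9]=[CH:5]Cc1ccc(Br)cc1`, which bears C5 and O9.

What can you read off before any reasoning begins? C2 carries the formyl group and stands between C3 and C6, while C4 and C6 are the two ends of the four-carbon chain. Partner B offers the carbon-oxygen double bond of its aldehyde, C5 and O9. Two bonds form, C4-C5 and C6-O9, closing a six-membered ring that holds O9. C3-C2 rises to a double bond, and C4-C3, C2-C6 and C5-O9 each drop to a single bond.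

Now, which end should attack which? The forecaster reasoned that the formyl group would draw density from C6 and leave C4 the richer end of the diene. It reasoned that C5 would be the electrophilic end of the aldehyde and O9 the nucleophilic end. From that pairing one would expect C4-C5 to run ahead at the transition state, while C6-O9 should lag and stay long. The forecaster concluded that the transition state would be central, roughly midway along the path. And the barrier? The forecaster argued that the aldehyde would be a reluctant dienophile and that the formyl-bearing diene would be somewhat electron poor. It reasoned that the loss of translational and rotational entropy would raise the free-energy barrier further.

Now open the calculation, and take the geometry before any energy. How long is the carbon-carbon contact? Against C4-C5 measuring 1.53 Å at the product end of the path, the optimised transition state has C4-C5 measuring 2.11 Å at the transition state. The forecast of 2.05 Å for C4-C5 turned out 0.06 Å too short, which counts as a hit. For the carbon-oxygen contact, set C6-O9 measuring 1.41 Å at the product end of the path beside C6-O9 measuring 1.97 Å at the transition state. As for this distance, the forecast of 2.45 Å for C6-O9 turned out 0.48 Å too long.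

Lengths are one ruler, and electron counts give you another. The charges are IAO charges and the bond orders are of Wiberg's kind, in the IAO basis, at B3LYP-D3(BJ)/def2-SVP. How far have the new bonds come? The bond order of C4-C5 at the transition state, 0.42, and that of C6-O9, 0.39, are about the same. Measured against the product, C4-C5 has covered 43% of the way to its product bond order at the transition state, and C6-O9 has covered 40% of the way to its product bond order. On average the two forming bonds stand at 41% of their change in bond order. What about the bonds of the old framework? Within the diene chain the calculation finds a C3-C2 bond order of 1.33, a C4-C3 bond order of 1.48 and a C2-C6 bond order of 1.39, and the carbonyl of partner B shows a C5-O9 bond order of 1.44.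

So what does the transition state look like on the whole? The blind forecast that the transition state would be central holds: the saddle point is central. The two new bonds show a synchronicity of 0.97 at the transition state. The path runs in one stage, and along the path C4-C5 and C6-O9 change together.

That leaves the energy, and for that you need the ground rules. Energies are given in free energy (low modes after Grimme, 1 atm) at ωB97M-V/def2-TZVP//B3LYP-D3(BJ)/def2-SVP in the gas phase and a barrier is counted from the separated molecules, unless something else is named. The transition state computed for this step is the exo one. Look at the orbitals of the two molecules next. Across the pair, the gap from the HOMO of partner A to the LUMO of partner B at B3LYP-D3(BJ)/def2-SVP, 6.0 eV, is larger than the gap from the HOMO of partner B to the LUMO of partner A at B3LYP-D3(BJ)/def2-SVP, 4.5 eV. What does it cost to bring each partner into its shape at the transition state? Here, the electronic distortion energy of partner B at B3LYP-D3(BJ)/def2-SVP in the gas phase, 13.1 kcal/mol, is smaller than that of partner A, 22.9 kcal/mol. Now put the interaction between them on the scale. The 22.9 kcal/mol of electronic energy to distort partner A, the 13.1 kcal/mol of electronic energy to distort partner B and the electronic interaction energy of -21.2 kcal/mol between them add up to the barrier of 14.8 kcal/mol in electronic energy above the separated molecules at B3LYP-D3(BJ)/def2-SVP in the gas phase.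

Where does the step end up? Closing the ring comes with a reaction energy of -12.6 kcal/mol in free energy (low modes after Grimme, 1 atm) between the separate, relaxed molecules of the two sides at ωB97M-V/def2-TZVP//B3LYP-D3(BJ)/def2-SVP in the gas phase. And how high is the climb in free energy, the quantity the forecaster was asked about? For the climb itself, the calculation arrives at a barrier of 37.5 kcal/mol in free energy (low modes after Grimme, 1 atm) above the separated molecules at ωB97M-V/def2-TZVP//B3LYP-D3(BJ)/def2-SVP in the gas phase. The blind forecast of 28.0 kcal/mol for the barrier in free energy (low modes after Grimme, 1 atm) above the separated molecules at ωB97M-V/def2-TZVP//B3LYP-D3(BJ)/def2-SVP in the gas phase turned out 9.5 kcal/mol too low.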